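The forecaster's first thought on seeing the structures would be this: two ends of one molecule should bond to the two ends of a double bond. Let me lay out what is drawn before I follow it further. The whole change is `FC(F)(F)[C:5]#[N+:9][O-:2].CC[C:4](C)=[CH2:8]>>CC[C@@:4]1(C)[O:2][N:9]=[C:5](C(F)(F)F)[CH2:8]1`. To fix the names, partner A is `[O-:2][N+:9]#[C:5]C(F)(F)F`, which bears O2, C5 and N9, and partner B is `[CH2:8]=[C:4](C)CC`, which bears C4 and C8. In partner A the trifluoromethyl group sits on C5, C5 is joined to N9, and N9 carries O2 with its formal negative charge. In partner B the atom C8 is a methylene end, and C4 bears a methyl and an ethyl group. C5-C8 forms. O2-C4 forms. The product ring as drawn has five atoms. Good. That much I can read off.

Now the forecaster's reasoning. The forecaster reasoned that the trifluoromethyl group should pull the empty orbital of its molecule down in energy. It reasoned that the two alkyl groups should push the filled orbital of the alkene up. The main flow of electrons was expected to run from the alkene into the other molecule, and the forecaster concluded that this should keep the climb below that of an unsubstituted pair. The forecaster assumed that counting from the complex would add something to the climb. On the bonds, the forecaster argued that the bond at the methylene end should be the tighter one at the saddle point. It thought that the carbon end of the three-atom unit should carry the larger orbital weight and that the methylene carbon should be open to approach. The forecaster judged that the bond from oxygen to the substituted carbon should be the longer of the two. The forecaster inferred that both distances would still be long against the finished bonds. It expected the saddle point to come early, since two new single bonds should release energy.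

I commit to that picture and go on to the computed structure. I take the carbon-carbon contact to begin with. The optimised saddle point has C5-C8 measuring 2.22 Å at the transition state, and the finished ring has C5-C8 measuring 1.50 Å at the product end of the path. On this distance, the blind forecast of 2.20 Å for C5-C8 at the transition state was 0.02 Å too short, which counts as a hit. Next the oxygen end. The same structure has O2-C4 measuring 2.62 Å, against O2-C4 measuring 1.48 Å at the product end of the path. The blind forecast of 2.50 Å for O2-C4 at the transition state was 0.12 Å too short, which counts as a hit.

Lengths are one view. Bond orders are the other, and I need a convention for them: bond orders are Wiberg bond orders in the IAO basis and charges are IAO charges, at B3LYP-D3(BJ)/def2-SVP. In these terms C5-C8 has made 27% of its change in bond order at the transition state, and O2-C4 has made 16% of its change in bond order. As a single figure, the two forming bonds have made 21% of their change in bond order on average. Where does that put the saddle point on the path? As to its position, the blind forecast that the transition state would be early holds: this is an early transition state.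

What about the orbitals? In the calculation the gap from the HOMO of partner B to the LUMO of partner A at B3LYP-D3(BJ)/def2-SVP, 5.7 eV, is smaller than the gap from the HOMO of partner A to the LUMO of partner B at B3LYP-D3(BJ)/def2-SVP, 8.8 eV. The charge count says that partner B has given up 0.11 e of charge at the transition state.

Now the energy. One convention before any value: unless something else is named, an energy here is an electronic energy at ωB97M-V/def2-TZVP on geometries from B3LYP-D3(BJ)/def2-SVP in the gas phase, and a barrier is counted from the complex of the two partners. I check the far end of the path, where the calculation finds a -56.0 kcal/mol reaction energy in electronic energy between the minima at the two ends of the path at ωB97M-V/def2-TZVP//B3LYP-D3(BJ)/def2-SVP in the gas phase. Then the height of the saddle point itself. The climb comes out as a barrier of 14.1 kcal/mol in electronic energy above the complex of the two partners at ωB97M-V/def2-TZVP//B3LYP-D3(BJ)/def2-SVP in the gas phase. For this height, the blind forecast of 13.0 kcal/mol for the barrier in electronic energy above the complex of the two partners at ωB97M-V/def2-TZVP//B3LYP-D3(BJ)/def2-SVP in the gas phase was 1.1 kcal/mol too low, which counts as a hit.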